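Let us put the step on the board: `COC[CH2:5][OH:6].FC[CH:3]=[O:9]>>COC[CH:5]=[O:6].FC[CH2:3][OH:9]`. The forecaster thought of one cyclic arrangement in which H5 and H6 would cross between the two molecules in a single event. The step drawn here, read from left to right, is an uncatalysed transfer of two hydrogens from an alcohol to a carbonyl group. For the names we use at the board, partner A is `COC[CH2:5][OH:6]`, which bears H6, H5, C5 and O6, and partner B is `[O:9]=[CH:3]CF`, which bears C3 and O9.

Reading the drawing, C5 carries O6 and C3 carries O9. H5 leaves C5 for C3, and H6 leaves O6 for O9. Two bonds form, H5-C3 and H6-O9, and two break, H5-C5 and O6-H6. C5-O6 rises to a double bond and C3-O9 drops to a single bond.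

The forecaster reasoned that this double transfer would be costly in the gas phase. It reasoned that no metal or acid would be there to hold the two oxygens together and polarize the carbonyl. The forecaster expected H5-C5 to be largely broken at the transition state. The forecaster inferred its barrier from that cost. It judged that the methoxymethyl group on C5 and the fluoromethyl group on C3 would shift things only modestly. It expected the reaction to be close to thermoneutral, so the transition state should sit near the middle of the path. The forecaster pictured H6 close to midway between O6 and O9. It expected H6-O9 to be a touch longer than O6-H6.

Now we go to the saddle point itself, and we begin with H6 on its way between the oxygens. The optimised structure has an H6-O9 distance of 1.21 Å at the transition state. The forecast of 1.22 Å for H6-O9 came out 0.01 Å too long, which counts as a hit. On the other side of H6, the calculation has an O6-H6 distance of 1.18 Å. The forecast of 1.18 Å for O6-H6 came out exactly right, which counts as a hit. The ends of the path give us the yardstick for these two: an O6-H6 distance of 0.97 Å at the reactant end of the path and an H6-O9 distance of 0.97 Å at the product end of the path. Let us turn to H5, between the two carbons, where the saddle point shows an H5-C5 distance of 1.33 Å at the transition state and an H5-C3 distance of 1.32 Å. For comparison we write down an H5-C5 distance of 1.11 Å at the reactant end of the path and an H5-C3 distance of 1.11 Å at the product end of the path.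

Distances alone leave us wanting a second measure. Bond orders are Wiberg bond orders in the IAO basis and charges are IAO charges, at B3LYP-D3(BJ)/def2-SVP. On the breaking side, the bond order of H5-C5 at the transition state, 0.46, and that of O6-H6, 0.45, are about the same. On the forming side, the bond order of H5-C3 at the transition state, 0.46, and that of H6-O9, 0.43, are about the same. Between the heavy atoms we find a bond order of 1.31 for C5-O6 at the transition state and a bond order of 1.32 for C3-O9. How far has the whole set of changes come? On average the four forming and breaking bonds stand at 49% of their change in bond order. The blind forecast that the transition state would be central holds: the transition state is central. Along the path the bonds change in one stage.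

What about charge moving from one molecule to the other? Partner A has given up 0.22 e of charge at the transition state, and partner B has taken up 0.22 e of charge at the transition state. At the carbonyl carbon we go from a charge of 0.27 e on C3 at the reactant end of the path to a charge of 0.12 e on C3 at the transition state. At the carbinol carbon we go from a charge of -0.04 e on C5 at the reactant end of the path to a charge of 0.12 e on C5 at the transition state. The frontier orbitals give the direction of that flow a number: the gap from the HOMO of partner A to the LUMO of partner B at B3LYP-D3(BJ)/def2-SVP, 5.5 eV, is smaller than the gap from the HOMO of partner B to the LUMO of partner A at B3LYP-D3(BJ)/def2-SVP, 8.7 eV.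

Now we can write energies on the board. Energies are given in electronic energy at ωB97M-V/def2-TZVP//B3LYP-D3(BJ)/def2-SVP in the gas phase and a barrier is counted from the complex of the two partners, unless something else is named. Between the two ends of the path the calculation gives a reaction energy of 1.0 kcal/mol between the minima at the two ends of the path, in electronic energy at ωB97M-V/def2-TZVP//B3LYP-D3(BJ)/def2-SVP in the gas phase. Next we split the saddle point into shape and contact: the electronic distortion energy of partner A at B3LYP-D3(BJ)/def2-SVP in the gas phase, 50.2 kcal/mol, is larger than that of partner B, 14.4 kcal/mol. Against that cost stands an electronic interaction energy of -44.3 kcal/mol between the two distorted partners at the transition state at B3LYP-D3(BJ)/def2-SVP in the gas phase.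

That leaves the climb from the complex, the height we have been heading for all along. One set of structures, the saddle point and the minima on both sides as optimised at B3LYP-D3(BJ)/def2-SVP, gives a barrier in electronic energy above the complex of the two partners in the gas phase of 26.8 kcal/mol at B3LYP-D3(BJ)/def2-SVP, 31.7 kcal/mol at M06-2X/6-311+G(d,p), 29.6 kcal/mol at ωB97X-D/def2-SVP, 31.6 kcal/mol at ωB97X-D/def2-TZVP and 32.6 kcal/mol at ωB97M-V/def2-TZVP. The blind forecast of 36.0 kcal/mol for the barrier in electronic energy above the complex of the two partners at ωB97M-V/def2-TZVP//B3LYP-D3(BJ)/def2-SVP in the gas phase came out 3.4 kcal/mol too high.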